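What can be read off the drawing before any energy is known? The diene `[CH2:4]=[CH:6]/[CH:5]=[CH:9]/F` carries a fluorine on C9 and nothing but hydrogens on its other end, C4. The alkene `N#C/[CH:1]=[CH:8]\C#N` carries one cyano group on C1 and one on C8, both on the same side of the double bond. C4-C1 forms and C9-C8 forms, so a six-membered carbon ring closes, giving `N#C[C@H:8]1[C@H:9](F)[CH:5]=[CH:6][CH2:4][C@H:1]1C#N`. In the product the fluorine-bearing C9 stands next to the cyano-bearing C8. At the saddle point the reacting atoms form a ring of six atoms, in the exo shape.

How high would the climb be, judged from the drawing alone? The forecaster reasoned that the two cyano groups pull electrons from the alkene and make it a good partner for the diene. It thought that fluorine would neither help nor hurt much. The forecaster concluded that the barrier should lie below that of a pair lacking such groups. For the reaction energy the forecaster argued that trading two pi bonds for two sigma bonds should release a great deal of energy. It expected the loss of conjugation at the cyano groups and at fluorine to trim that release slightly.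

A number means nothing until its convention is fixed: unless something else is named, an energy here is an electronic energy at ωB97M-V/def2-TZVP on geometries from B3LYP-D3(BJ)/def2-SVP in the gas phase, and a barrier is counted from the separated molecules. With that settled, the calculation finds a barrier of 17.9 kcal/mol in electronic energy above the separated molecules at ωB97M-V/def2-TZVP//B3LYP-D3(BJ)/def2-SVP in the gas phase. The blind forecast of 17.0 kcal/mol for the barrier in electronic energy above the separated molecules at ωB97M-V/def2-TZVP//B3LYP-D3(BJ)/def2-SVP in the gas phase was 0.9 kcal/mol too low, which counts as a hit. As to the energy of the whole step, the blind forecast of -38.0 kcal/mol for the reaction energy in electronic energy between the separate, relaxed molecules of the two sides at ωB97M-V/def2-TZVP//B3LYP-D3(BJ)/def2-SVP in the gas phase was 11.4 kcal/mol too high.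

Which kind of energy is being quoted? With vibrations at their lowest level included, the saddle point stands at a barrier of 19.7 kcal/mol in electronic energy with zero-point energy above the separated molecules at ωB97M-V/def2-TZVP//B3LYP-D3(BJ)/def2-SVP in the gas phase. Next in line, going from electronic energy to enthalpy at B3LYP-D3(BJ)/def2-SVP in the gas phase moves the barrier, counted from the separated molecules, by 0.9 kcal/mol, which counts as about the same. What does the free energy do to the count? The harmonic treatment yields a barrier of 32.3 kcal/mol in free energy (harmonic, 1 atm) above the separated molecules at ωB97M-V/def2-TZVP//B3LYP-D3(BJ)/def2-SVP in the gas phase. Handling the low modes differently leaves a barrier of 32.8 kcal/mol in free energy (low modes after Grimme, 1 atm) above the separated molecules at ωB97M-V/def2-TZVP//B3LYP-D3(BJ)/def2-SVP in the gas phase. The standard state of a free energy is the agreed concentration or pressure at which every species is counted, for dissolved species one mole per litre. Referred to that concentration, the same saddle point has a barrier of 30.9 kcal/mol in free energy (low modes after Grimme, 1 M) above the separated molecules at ωB97M-V/def2-TZVP//B3LYP-D3(BJ)/def2-SVP in the gas phase.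

From where is the count taken? The two partners can first settle into a complex, and from there the computed value is a barrier of 20.0 kcal/mol in electronic energy above the complex of the two partners at ωB97M-V/def2-TZVP//B3LYP-D3(BJ)/def2-SVP in the gas phase. For that same starting point the optimised structures give a barrier of 23.5 kcal/mol in free energy (low modes after Grimme, 1 atm) above the complex of the two partners at ωB97M-V/def2-TZVP//B3LYP-D3(BJ)/def2-SVP in the gas phase. How far apart do the two zeros lie on the level of the geometries? There, counted from the complex of the two partners the barrier in electronic energy at B3LYP-D3(BJ)/def2-SVP in the gas phase is 3.0 kcal/mol higher than counted from the separated molecules. The depth of the complex is no sharp number here: in a double-zeta basis close partners borrow each other's basis functions, and that lowers both the complex and the transition state by a few kcal/mol against the separated molecules.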